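`F[C:2][Cl:1].CC(C)[SiH3:3]`

At the transition state of this step, where does H3 stand? I start from the drawing: `F[C:2][Cl:1].CC(C)[SiH3:3]>>CC(C)[SiH2:3][C@H:2](F)[Cl:1]`. The step drawn here, read from left to right, is an insertion of a singlet carbene into the Si-H bond of a hydrosilane. Partner A is `F[C:2][Cl:1]`, which bears Cl1 and C2, and partner B is `CC(C)[SiH3:3]`, which bears Si3 and H3.

I look at partner A. C2 carries fluorine and Cl1, and those are its only two neighbours. Partner B has Si3 with an isopropyl group, two further hydrogens and H3. Now I compare the two sides. In the product, C2 carries fluorine, Cl1, Si3 and the former H3. Two bonds form, C2-Si3 and C2-H3. One bond breaks, Si3-H3. That is the bookkeeping done. Two questions stay open. Which partner gives electrons? Does the path run in a single stage or in several?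

I go to the geometry. The optimised structure has C2-Si3 at 2.20 Å and C2-H3 at 1.78 Å and Si3-H3 at 1.56 Å at the transition state. I want the ends of the path beside that. Partner B starts with an Si3-H3 distance of 1.49 Å at the reactant end of the path. The finished bonds show a C2-Si3 distance of 1.92 Å at the product end of the path and a C2-H3 distance of 1.10 Å.

What moves as the structure crosses the top? I check the mode. The transition state has a single imaginary frequency of 338i cm-1. C2-H3 makes up 78% of the stretching of the three forming and breaking bonds in the imaginary mode, and C2-Si3 makes up 18% of the stretching of the three forming and breaking bonds in the imaginary mode.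

I want a second measure for the bonds, and bond orders are Wiberg bond orders in the IAO basis and charges are IAO charges, at B3LYP-D3(BJ)/def2-SVP. How far has each bond come? C2-Si3 has covered 48% of the way to its product bond order at the transition state. C2-H3 has covered 33% of the way to its product bond order. Si3-H3 has covered 35% of the way to its product bond order. Si3-H3 and C2-H3 are about equally far along at the transition state. On average the three forming and breaking bonds stand at 39% of their change in bond order at the transition state. Where does that leave the transition state on the path? The saddle point is early, and the path runs in one stage.

Now the electrons. Partner B has given up 0.14 e of charge at the transition state, and partner A has taken up 0.14 e of charge at the transition state. I check the orbitals on the same point. The gap from the HOMO of partner B to the LUMO of partner A at B3LYP-D3(BJ)/def2-SVP, 4.9 eV, is smaller than the gap from the HOMO of partner A to the LUMO of partner B at B3LYP-D3(BJ)/def2-SVP, 8.5 eV.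

How high is the climb? What follows is enthalpy at ωB97X-D/def2-SVP on geometries from B3LYP-D3(BJ)/def2-SVP in the gas phase, with each barrier counted from the separated molecules, wherever nothing else is named. The calculation finds a barrier of 6.3 kcal/mol at ωB97X-D/def2-SVP//B3LYP-D3(BJ)/def2-SVP in the gas phase, in enthalpy, above the separated molecules. In electronic energy, what does it cost to bend each partner into shape? The electronic distortion energy of partner B at B3LYP-D3(BJ)/def2-SVP in the gas phase, 6.1 kcal/mol, is larger than that of partner A, 0.4 kcal/mol. The 0.4 kcal/mol of electronic energy to distort partner A, the 6.1 kcal/mol of electronic energy to distort partner B and the electronic interaction energy of -3.1 kcal/mol between them add up to the barrier of 3.4 kcal/mol in electronic energy above the separated molecules at B3LYP-D3(BJ)/def2-SVP in the gas phase.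

Where does the step end? It ends in `CC(C)[SiH2][C@H](F)Cl`, with a -68.9 kcal/mol reaction energy at ωB97X-D/def2-SVP//B3LYP-D3(BJ)/def2-SVP in the gas phase, in enthalpy, between the separate, relaxed molecules of the two sides.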